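Which groups sit on or next to the reacting atoms in `C[C:7](/[CH:5]=[C:6](/c1cccc(Cl)c1)[CH:8]=[CH2:3])=[C:9]=O>>C[C:7]1=[CH:5][C:6](c2cccc(Cl)c2)=[CH:8][CH2:3][C:9]1=O`? C9 is the ketene carbon that bears the oxygen, and its neighbour C7 bears a methyl group. C3 is a methylene end with two hydrogens, and its neighbour C8 bears one hydrogen.

As drawn, from left to right, this step is a six-electron ring closure of a dienylketene to a cyclohexa-2,4-dienone.

What stands on the left? An open chain of six carbons runs from C9 through C7, C5, C6 and C8 to C3, with the oxygen at the C9 end. Within the chain, C6 bears a chlorophenyl group whose chlorine stands meta to the point of attachment.

What stands on the right? The chain has become a ring of six carbons, a ring ketone. C3 is now the one saturated carbon of that ring, and it stands next to the carbonyl carbon.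

Which bond is new? C9-C3 forms, joins the two ends of the chain and closes the ring.

Which bonds are gone? No connection between two atoms breaks as drawn; the change lies in the double bonds. C9-C7 drops to a single bond. C5-C6 drops to a single bond. C8-C3 drops to a single bond. C7-C5 rises to a double bond, and C6-C8 rises to a double bond.

Where do the substituents stand on the right? The methyl group is on the ring carbon next to the carbonyl carbon, and the chlorophenyl group is on C6, across the ring from C9.

The class is one in which one molecule becomes another; the geometries, the harmonic frequencies and the energies all come from one level, B3LYP-D3(BJ)/def2-SVP in the gas phase; both reaction energies are differences between the minima at the two ends of the path, product side less reactant side; 298.15 K, every species an ideal gas at 1 atm.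

In electronic energy the reaction energy is -33.1 kcal/mol, in free energy -30.3 kcal/mol: this step's correction comes to +2.8 kcal/mol.

The number of molecules stays the same, so translation and nearly all rotation carry over: the entropy term alone comes to +2.0 kcal/mol; beside the entropy term stands +0.8 kcal/mol of zero-point energy and thermal enthalpy.

Whatever the class, over 550 computed steps in which one molecule becomes another, the largest with 23 non-hydrogen atoms, the corrections centre on a median of +0.7 kcal/mol, with four in five between -1.8 kcal/mol and +3.6 kcal/mol; for a step whose class is not counted, that gives: electronic reaction energy plus 0.7 kcal/mol, margin 2.9 kcal/mol.

Narrowed to this class (67 counted steps) the median correction is +2.8 kcal/mol and four in five fall between +2.4 kcal/mol and +3.3 kcal/mol; this step's own correction lies inside that range.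

To estimate the reaction energy in free energy of a further step of this class, add 2.8 kcal/mol to its electronic reaction energy and allow 0.5 kcal/mol, that range's farthest reach from its median; neither margin says how accurate a reaction energy is at this level: each measures the spread of the correction.

On this step the coarser rule gives -32.4 kcal/mol against -30.3 kcal/mol computed: 2.1 kcal/mol apart, inside the coarser rule's margin of 2.9 kcal/mol.

The class's rule on this step: -33.1 kcal/mol plus 2.8 kcal/mol gives -30.3 kcal/mol, which is the computed value to the tenth; here the class's rule comes nearer.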